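`CC(C)(C)[S@:9](=[O:3])[S:7][CH2:6]c1cccc(Cl)c1`

The bonds to be made and broken are H6-O3, H6-C6 and S7-S9, all within one molecule: `CC(C)(C)[S@:9](=[O:3])[S:7][CH2:6]c1cccc(Cl)c1>>CC(C)(C)[S:9][OH:3].Clc1cccc([CH:6]=[S:7])c1`.

The step drawn here, read from left to right, is a syn elimination of a thiosulfinate over five centres, giving a thiocarbonyl compound and a sulfenic acid.

The reactant, `CC(C)(C)[S@:9](=[O:3])[S:7][CH2:6]c1cccc(Cl)c1`, is built around a sulfur-sulfur bond, S7-S9. S9 carries a tert-butyl group and the doubly bonded oxygen O3 besides S7, and it is drawn as a stereocentre of defined configuration. S7 is joined to C6, a methylene carbon that bears H6, another hydrogen and a phenyl ring with a chlorine meta to C6. In the reactant, O3 and H6 stand at the two ends of the chain O3, S9, S7, C6, H6, and no bond links them. At the saddle point these reacting atoms form a ring of five atoms. Between the two ends of the step, H6-C6 breaks, H6-O3 forms and S7-S9 breaks. C6-S7 rises to a double bond, and S9-O3 drops to a single bond. Two molecules result. In the sulfenic acid, `CC(C)(C)[S:9][OH:3]`, O3 now bears the former H6, and S9 has the tert-butyl group and O3 as its two neighbours. In the thiocarbonyl compound, `Clc1cccc([CH:6]=[S:7])c1`, C6 bears a single hydrogen and the chlorophenyl ring beside its double bond to S7.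

In the steps of this class one molecule passes through the saddle point; either barrier is a height above the reactant at its lowest located minimum; energies, harmonic frequencies and geometries are from B3LYP-D3(BJ)/def2-SVP, gas phase.

A barrier with zero-point energy is the electronic barrier plus the change in the energy that vibrations retain at absolute zero.

-3.5 kcal/mol: that is the correction of this step, whose barrier is 14.8 kcal/mol in electronic energy and 11.3 kcal/mol with zero-point energy.

With 96 of the class's steps counted the median correction is -3.5 kcal/mol; four in five range from -3.9 kcal/mol to -3.3 kcal/mol; the step told here lies inside that range.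

Taking 3.5 kcal/mol off the electronic barrier of each of these steps gave the one with zero-point energy to within 0.4 kcal/mol in at least four cases in five: the margin to keep.

14.8 kcal/mol less 3.5 kcal/mol leaves 11.3 kcal/mol; computed: 11.3 kcal/mol; the gap, 0.0 kcal/mol, lies inside the margin. Oxidised sulfur needs a larger basis than def2-SVP. B3LYP-D3(BJ)/def2-SVP puts this step's electronic barrier too low: on the same geometries ωB97M-V/def2-TZVP gives 24.1 kcal/mol.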